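`CC(C)OC[C:4]#[CH:2].C[BH:7]C`

Making C2-B7 and C4-H7 and breaking B7-H7: those are the jobs in `CC(C)OC[C:4]#[CH:2].C[BH:7]C>>CC(C)OC/[CH:4]=[CH:2]/[B:7](C)C`. As drawn, from left to right, this step is a hydroboration of an alkyne by a free monomeric borane, boron and hydrogen adding to one side over four centres. On the left stand two molecules. One is the isopropyl ether of propargyl alcohol, a terminal alkyne with its triple bond between C2 and C4. The other is dimethylborane, in which H7 sits on the boron atom B7 and two methyl groups complete the boron's bonds. On the right stands one molecule, an alkenylborane that carries an isopropyl ether on its chain. C2 is the end carbon of the alkyne, with a hydrogen of its own, and it is the carbon that receives the boron. C4 is the inner carbon, attached to the methylene group that leads to the ether oxygen, and it is the carbon that receives H7. C2-C4 is drawn triple in the alkyne and double in the product. As drawn, the product has a trans double bond, with the dimethylboryl group on C2 and the methylene group on C4 on opposite sides of C2-C4. Geometries, harmonic frequencies and energies are all computed at B3LYP-D3(BJ)/def2-SVP in the gas phase; a reaction energy here is the product side's energy less the reactant side's, taken between the separate, relaxed molecules of the two sides; throughout this class two molecules become one. The correction of this step is +4.5 kcal/mol: its reaction energy is -56.2 kcal/mol in electronic energy and -51.7 kcal/mol with zero-point energy. Joining two molecules into one turns part of their free motion into vibrations; each vibration holds zero-point energy even at absolute zero, and the product side carries more of that energy. For the 22,029 computed steps of whatever class in which two molecules become one, the largest with 28 non-hydrogen atoms, the corrections have their median at +4.5 kcal/mol; +3.4 kcal/mol to +5.6 kcal/mol holds four in five; so a step of no known class is estimated by its electronic reaction energy plus 4.5 kcal/mol, with 1.1 kcal/mol as the margin. That margin comes from the classes counted, most of them cycloadditions, and holds less often outside them. In this one class 104 steps are counted: median correction +4.4 kcal/mol, four fifths of them between +3.8 kcal/mol and +4.6 kcal/mol; this step's own correction lies inside that range. For a further step of the class: add 4.4 kcal/mol to its electronic reaction energy to obtain the one with zero-point energy; margin 0.6 kcal/mol (how far that range reaches from its median); neither margin says how accurate a reaction energy is at this level: each measures the spread of the correction. On this step the rule by the count of molecules gives -51.7 kcal/mol, which is the computed value to the tenth. The class's rule, worked likewise: -56.2 kcal/mol plus 4.4 kcal/mol gives -51.8 kcal/mol, 0.1 kcal/mol from the computed -51.7 kcal/mol, inside the class's margin of 0.6 kcal/mol; here the coarser rule comes nearer.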